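In `[CH:6]#[N+:8][CH2-:9].C[C:4]#[C:1]c1cccc(F)c1>>C[C:4]1=[C:1](c2cccc(F)c2)[CH2:9][N:8]=[CH:6]1` the bonds to be made are C6-C4 and C9-C1, and no bond is drawn as breaking. C4-C1, drawn triple in the starting material, ends as the carbon-carbon double bond of the new ring. All six members of the series share these two new bonds, and all six share one partner, `[CH:6]#[N+:8][CH2-:9]`. Its three heavy atoms form a chain: C6 carries one hydrogen and a triple bond to N8, N8 bears the formal positive charge, and C9 is a methylene end with the formal negative charge. The two ends of this chain, C6 and C9, are the atoms that take up the new bonds. The other partner brings the triple bond C4-C1. C4 carries a methyl group in every member, and C1 carries the group that varies. The new bonds therefore join C6 to the methyl-bearing carbon and C9 to the carbon with the varied group. The product drawn for the 3-fluorophenyl member, `C[C:4]1=[C:1](c2cccc(F)c2)[CH2:9][N:8]=[CH:6]1`, holds a five-membered ring with one nitrogen. In that ring N8 is double-bonded to C6, and C9 stands as a methylene group between C1 and N8.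

The members differ in one place. The varied group is bonded directly to C1, one end of the new bond C9-C1, whereas C6-C4 is reached from that group across C1 and C4. Four members carry a benzene ring joined to C1 through a ring carbon. In `C[C:4]#[C:1]c1cccc(F)c1` the ring has one fluorine meta to the triple bond, in `C[C:4]#[C:1]c1cc(F)cc(F)c1` it has two fluorines, both meta, in `C[C:4]#[C:1]c1ccc(F)cc1` it has one fluorine para, and in `C[C:4]#[C:1]c1ccc(C(=O)OC)cc1` it has a methyl ester para. In these four the substituent stands on the ring and the atom bonded to C1 is an unsubstituted ring carbon. Two members have a saturated carbon on C1 instead. In `C[C:4]#[C:1]C(C)(C)C` it is a quaternary carbon with three methyl groups, and in `C[C:4]#[C:1]COC(C)=O` it is a methylene carbon that bears the oxygen of an acetate. How high is the barrier for each group on C1? Which other quantity changes from member to member along with it? And how far has each new bond come at the top of the climb?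

Energies are given in electronic energy at ωB97M-V/def2-TZVP//B3LYP-D3(BJ)/def2-SVP in the gas phase, unless something else is named, and a barrier is counted from the complex of the two partners. Among the aryl members, the barrier in electronic energy above the complex of the two partners at ωB97M-V/def2-TZVP//B3LYP-D3(BJ)/def2-SVP in the gas phase for the 3,5-difluorophenyl member, 13.3 kcal/mol, and that for the 4-(methoxycarbonyl)phenyl member, 13.5 kcal/mol, are about the same. Turning to a single fluorine in the meta position, the calculation has a 13.9 kcal/mol barrier in electronic energy above the complex of the two partners at ωB97M-V/def2-TZVP//B3LYP-D3(BJ)/def2-SVP in the gas phase for the 3-fluorophenyl member. With the single fluorine in the para position, the calculation arrives at a 14.6 kcal/mol barrier in electronic energy above the complex of the two partners at ωB97M-V/def2-TZVP//B3LYP-D3(BJ)/def2-SVP in the gas phase for the 4-fluorophenyl member. The pair with a saturated carbon on C1 comes next, and one of them stands at a 14.5 kcal/mol barrier in electronic energy above the complex of the two partners at ωB97M-V/def2-TZVP//B3LYP-D3(BJ)/def2-SVP in the gas phase for the acetoxymethyl member. For the other, the highest barrier in electronic energy above the complex of the two partners at ωB97M-V/def2-TZVP//B3LYP-D3(BJ)/def2-SVP in the gas phase in the series is 16.2 kcal/mol, for the tert-butyl member. Across the six groups on C1 the computed values span a range of 2.9 kcal/mol between the lowest and the highest value of the barrier in electronic energy above the complex of the two partners at ωB97M-V/def2-TZVP//B3LYP-D3(BJ)/def2-SVP in the gas phase in the series.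

Does the reaction energy change from member to member along with the barrier? In rising order of the reaction energy in electronic energy between the minima at the two ends of the path at ωB97M-V/def2-TZVP//B3LYP-D3(BJ)/def2-SVP in the gas phase: the acetoxymethyl member, -90.0 kcal/mol, and the 3,5-difluorophenyl member, -89.4 kcal/mol, and the 3-fluorophenyl member, -89.4 kcal/mol, and the 4-(methoxycarbonyl)phenyl member, -89.4 kcal/mol, and the 4-fluorophenyl member, -89.3 kcal/mol, about the same; the tert-butyl member, -87.7 kcal/mol.

Next comes the structure at the top of the climb. By bond order is meant the Wiberg bond order in the IAO basis, at B3LYP-D3(BJ)/def2-SVP. Where on the path does this structure stand? The transition state is early in all six members. Which of the two new bonds has come further by bond order? C6-C4 has covered 20% of the way to its product bond order at the transition state of the tert-butyl member, while C9-C1 has covered 20% of the way to its product bond order. C9-C1 and C6-C4 are about equally far along at the transition state of the tert-butyl member, and at the transition state of the acetoxymethyl member, C6-C4 and C9-C1 are about equally far along. Among the members with one fluorine, C6-C4 and C9-C1 are about equally far along at the transition state of the 3-fluorophenyl member, and at the transition state of the 4-fluorophenyl member, C6-C4 and C9-C1 are about equally far along. For the two remaining aryl groups the bond orders come as separate figures. C6-C4 has covered 23% of the way to its product bond order at the transition state of the 3,5-difluorophenyl member, and C9-C1 has covered 17% of the way to its product bond order. C6-C4 has covered 23% of the way to its product bond order at the transition state of the 4-(methoxycarbonyl)phenyl member, and C9-C1 has covered 17% of the way to its product bond order.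

Bond orders aside, the same two bonds can be read as distances in the optimised structures. The 3,5-difluorophenyl group gives lengths of 2.33 Å for C6-C4 and 2.55 Å for C9-C1 at the transition state of the 3,5-difluorophenyl member, and the 4-(methoxycarbonyl)phenyl group gives lengths of 2.31 Å for C6-C4 and 2.57 Å for C9-C1 at the transition state of the 4-(methoxycarbonyl)phenyl member. The aryl groups with one fluorine give lengths of 2.34 Å for C6-C4 and 2.53 Å for C9-C1 at the transition state of the 3-fluorophenyl member and lengths of 2.35 Å for C6-C4 and 2.51 Å for C9-C1 at the transition state of the 4-fluorophenyl member. The groups with a saturated carbon on C1 give lengths of 2.41 Å for C6-C4 and 2.50 Å for C9-C1 at the transition state of the acetoxymethyl member and lengths of 2.42 Å for C6-C4 and 2.55 Å for C9-C1 at the transition state of the tert-butyl member.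

Does the C9-C1 distance at the transition state go along with the barrier? Among the six members, in three of the five pairs that differ in both, the lower barrier in electronic energy above the complex of the two partners at ωB97M-V/def2-TZVP//B3LYP-D3(BJ)/def2-SVP in the gas phase goes with the longer C9-C1 distance at the transition state, in the other two with the shorter: the two do not go one way together; in three further pairs the barrier differs though that distance does not. Does the C6-C4 distance at the transition state go along with the barrier? Among the six members, in every pair that differs in both, the lower barrier in electronic energy above the complex of the two partners at ωB97M-V/def2-TZVP//B3LYP-D3(BJ)/def2-SVP in the gas phase goes with the shorter C6-C4 distance at the transition state; in two further pairs the barrier differs though that distance does not.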